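Start with what is drawn. In `F[C:6](=[CH2:1])[CH:2]=[O:5]` the fluorine sits on C6, the carbon between the methylene end C1 and the aldehyde carbon C2, which carries O5. The fluorine-bearing carbon makes no new bond itself. The other molecule, `C1[CH:4]=[CH:9]1`, is a three-membered ring whose double bond is C4-C9. C1-C4 forms and O5-C9 forms, two new bonds, and the reacting atoms make a ring of six atoms at the endo saddle point. In the product `F[C:6]1=[CH:2][O:5][C@H:9]2C[C@H:4]2[CH2:1]1` C6-C2 rises to a double bond, while C4-C9, C1-C6 and C2-O5 drop to single bonds.

Before any numbers, the estimate from structures alone. The forecaster reasoned that oxygen and fluorine pull density from the four-atom partner, so that its pairing with the small-ring alkene should be helped. It reasoned that the small ring's double bond is already bent toward the shape needed at the saddle point, so the climb should cost less than with an ordinary alkene. The forecaster expected a large release of energy as well, since the ring double bond would become a single bond on top of the usual trade of two pi bonds for two sigma bonds. It thought that the fused product would give some of that back.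

Convention for these notes: energies are given in electronic energy at ωB97M-V/def2-TZVP//B3LYP-D3(BJ)/def2-SVP in the gas phase, unless something else is named, and a barrier is counted from the separated molecules. On that footing the calculation gives a barrier of 12.9 kcal/mol in electronic energy above the separated molecules at ωB97M-V/def2-TZVP//B3LYP-D3(BJ)/def2-SVP in the gas phase. The blind forecast of 16.0 kcal/mol for the barrier in electronic energy above the separated molecules at ωB97M-V/def2-TZVP//B3LYP-D3(BJ)/def2-SVP in the gas phase was 3.1 kcal/mol too high. For the energy of the whole step, the blind forecast of -40.0 kcal/mol for the reaction energy in electronic energy between the separate, relaxed molecules of the two sides at ωB97M-V/def2-TZVP//B3LYP-D3(BJ)/def2-SVP in the gas phase was 14.4 kcal/mol too high.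

Now the kinds of energy. With vibrations included, going from electronic energy to electronic energy with zero-point energy at B3LYP-D3(BJ)/def2-SVP in the gas phase raises the barrier, counted from the separated molecules, by 1.7 kcal/mol. Next, going from electronic energy to enthalpy at B3LYP-D3(BJ)/def2-SVP in the gas phase moves the barrier, counted from the separated molecules, by 0.6 kcal/mol, which counts as about the same. The free-energy version of the same saddle point is a barrier of 27.0 kcal/mol in free energy (harmonic, 1 atm) above the separated molecules at ωB97M-V/def2-TZVP//B3LYP-D3(BJ)/def2-SVP in the gas phase. Grimme's treatment of low modes places each vibration's entropy between that of a harmonic oscillator and that of a free rotor, closer to the rotor the softer the vibration, while zero-point energy and enthalpy stay harmonic. Treated that way, I get a barrier of 27.0 kcal/mol in free energy (low modes after Grimme, 1 atm) above the separated molecules at ωB97M-V/def2-TZVP//B3LYP-D3(BJ)/def2-SVP in the gas phase. Changing the standard state leads to a barrier of 25.1 kcal/mol in free energy (harmonic, 1 M) above the separated molecules at ωB97M-V/def2-TZVP//B3LYP-D3(BJ)/def2-SVP in the gas phase.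

Then the starting point of the count. From the other zero the computed value is a barrier of 15.8 kcal/mol in electronic energy above the complex of the two partners at ωB97M-V/def2-TZVP//B3LYP-D3(BJ)/def2-SVP in the gas phase. In free energy from that zero there is a barrier of 19.8 kcal/mol in free energy (harmonic, 1 atm) above the complex of the two partners at ωB97M-V/def2-TZVP//B3LYP-D3(BJ)/def2-SVP in the gas phase. At the geometry level, counted from the complex of the two partners the barrier in electronic energy at B3LYP-D3(BJ)/def2-SVP in the gas phase is 4.6 kcal/mol higher than counted from the separated molecules. One caution: in a basis of this size each partner borrows the other's basis functions once the two are close, which lowers the complex and the transition state by a few kcal/mol against the separated molecules (basis-set superposition).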